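Student: How high is the barrier for this ring to lose carbon dioxide, and which number should I quote?

Tutor: Start with the drawing, `O=[C:9]1[CH2:1][C:8](c2ccccc2Cl)=[CH:7][CH2:5][O:2]1`. It is a six-membered ring in which C9 carries the carbonyl oxygen and is bonded to the ring oxygen O2 and to the methylene C1. C8 is bonded to C1, bears a phenyl ring with a chlorine beside its point of attachment, and is double-bonded to C7. C7 is joined to the methylene C5, and C5 is bonded to O2. On the way to the products, C1-C9 breaks and C5-O2 breaks. C1-C8 rises to a double bond, C7-C5 rises to a double bond, and C8-C7 drops to a single bond. O2-C9 rises to a double bond. That leaves carbon dioxide, `O=C=O`, and the diene `C=CC(=C)c1ccccc1Cl`.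

As drawn, from left to right, this step is a retro-hetero-Diels-Alder loss of carbon dioxide from a 3,6-dihydro-2-pyranone to a diene.

The forecaster assumed that both bonds would break in a single step, and it reasoned that this double loss of bonding would set the barrier. It expected the aryl group on C8 to lower the cost a little through conjugation, and it thought the chlorine would blunt that help. The forecaster reasoned that carbon dioxide and the conjugated diene would both be gains. The forecaster judged that trading two sigma bonds and the ester for two pi bonds would outweigh them, and it expected the step to be uphill in electronic energy.

Conventions first: barriers are counted from the reactant at its lowest located minimum; unless something else is named they are given in electronic energy, in the gas phase, at ωB97M-V/def2-TZVP//B3LYP-D3(BJ)/def2-SVP. In the calculation, the climb comes to a barrier of 43.4 kcal/mol in electronic energy above the reactant at its lowest located minimum at ωB97M-V/def2-TZVP//B3LYP-D3(BJ)/def2-SVP in the gas phase. The blind forecast of 42.0 kcal/mol for the barrier in electronic energy above the reactant at its lowest located minimum at ωB97M-V/def2-TZVP//B3LYP-D3(BJ)/def2-SVP in the gas phase came out 1.4 kcal/mol too low, which counts as a hit. For the overall balance, the calculation arrives at a reaction energy of 2.3 kcal/mol in electronic energy between the separate, relaxed molecules of the two sides at ωB97M-V/def2-TZVP//B3LYP-D3(BJ)/def2-SVP in the gas phase. The blind forecast of 6.0 kcal/mol for the reaction energy in electronic energy between the separate, relaxed molecules of the two sides at ωB97M-V/def2-TZVP//B3LYP-D3(BJ)/def2-SVP in the gas phase came out 3.7 kcal/mol too high.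

Now keep the same saddle point and change the kind of energy. The first correction is zero-point energy, which gives a barrier of 41.2 kcal/mol in electronic energy with zero-point energy above the reactant at its lowest located minimum at ωB97M-V/def2-TZVP//B3LYP-D3(BJ)/def2-SVP in the gas phase. The enthalpy of activation is the enthalpy difference between the saddle point and the reactant, where enthalpy is the electronic energy plus the zero-point energy, the thermal energy and a pressure-volume term. Here the computed figure is a barrier of 41.2 kcal/mol in enthalpy above the reactant at its lowest located minimum at ωB97M-V/def2-TZVP//B3LYP-D3(BJ)/def2-SVP in the gas phase. Free energy is next, with a barrier of 41.7 kcal/mol in free energy (harmonic, 1 atm) above the reactant at its lowest located minimum at ωB97M-V/def2-TZVP//B3LYP-D3(BJ)/def2-SVP in the gas phase. Going from electronic energy to free energy (harmonic, 1 atm) at B3LYP-D3(BJ)/def2-SVP in the gas phase lowers the barrier, counted from the reactant at its lowest located minimum, by 1.7 kcal/mol. Changing the treatment of the low modes leads to a barrier of 41.4 kcal/mol in free energy (low modes after Grimme, 1 atm) above the reactant at its lowest located minimum at ωB97M-V/def2-TZVP//B3LYP-D3(BJ)/def2-SVP in the gas phase. Going from electronic energy to free energy (low modes after Grimme, 1 atm) at B3LYP-D3(BJ)/def2-SVP in the gas phase lowers the barrier, counted from the reactant at its lowest located minimum, by 2.0 kcal/mol. The other standard state comes with a barrier of 41.7 kcal/mol in free energy (harmonic, 1 M) above the reactant at its lowest located minimum at ωB97M-V/def2-TZVP//B3LYP-D3(BJ)/def2-SVP in the gas phase. With the low modes treated the same way as before, it comes with a barrier of 41.4 kcal/mol in free energy (low modes after Grimme, 1 M) above the reactant at its lowest located minimum at ωB97M-V/def2-TZVP//B3LYP-D3(BJ)/def2-SVP in the gas phase.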